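Let us start with what the drawing tells us: `Clc1ccc([N:1]=[N+:4]=[N-:5])cc1.C[C:6]#[CH:2]>>C[c:6]1[n:1](-c2ccc(Cl)cc2)[n:4][n:5][cH:2]1`. The azide `[N-:5]=[N+:4]=[N:1]c1ccc(Cl)cc1` carries its chlorophenyl ring on N1, and N5 is the terminal nitrogen of the chain. The alkyne `[CH:2]#[C:6]C` has a hydrogen on C2 and a methyl group on C6. Two bonds form, N1-C6 and N5-C2. The product `Cc1cnnn1-c1ccc(Cl)cc1` carries the methyl group on the ring carbon next to the aryl-bearing nitrogen.

Now we make one change. In the second member the alkyne is `[CH:2]#[C:6]CO`, with a hydroxymethyl group on C6 in place of the methyl group. The azide stays as it is. The change sits directly on C6, an atom that gains a bond, and the oxygen stands one carbon away from it.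

What should this change do? The forecaster reasoned that the oxygen would withdraw electron density through that carbon. That should make the alkyne a slightly better partner for N5 of the azide. The forecaster pictured the hydroxyl group reaching toward N4 or N5 in the transition state. Such a contact would be absent in the separated molecules, and it should ease the transition state relative to them. The methyl group would offer no such contact. The forecaster expected the hydroxymethyl member to have the lower barrier, and it guessed a size for the gap.

Our convention on the board: the setting, unless another is named: electronic energy, ωB97M-V/def2-TZVP//B3LYP-D3(BJ)/def2-SVP, the gas phase, with a barrier measured from the separated molecules. The blind forecast that the hydroxymethyl member would have the lower barrier holds: the barrier in electronic energy above the separated molecules at ωB97M-V/def2-TZVP//B3LYP-D3(BJ)/def2-SVP in the gas phase for the hydroxymethyl member, 17.6 kcal/mol, is lower than that for the methyl member, 20.2 kcal/mol. On the size of the gap, the blind forecast of 1.5 kcal/mol for the gap by which the hydroxymethyl member would lie below the other, both barriers taken in electronic energy above the separated molecules at ωB97M-V/def2-TZVP//B3LYP-D3(BJ)/def2-SVP in the gas phase, came out 1.1 kcal/mol too small, which counts as a hit. Written as one difference, the barrier in electronic energy above the separated molecules at ωB97M-V/def2-TZVP//B3LYP-D3(BJ)/def2-SVP in the gas phase of the hydroxymethyl member lies 2.6 kcal/mol below that of the methyl member.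

Let us look at the two transition states. The varied group stands on C6. The bond to ask about next is N1-C6. N1-C6 at the transition state of the hydroxymethyl member, 2.25 Å, is shorter than that bond at the transition state of the methyl member, 2.29 Å. The other new bond, N5-C2, joins the terminal nitrogen to the alkyne carbon that carries only a hydrogen. We now set the two new bonds of each member side by side. On the methyl side, N1-C6 at the transition state of the methyl member, 2.29 Å, is longer than N5-C2, 2.08 Å. On the hydroxymethyl side, N1-C6 at the transition state of the hydroxymethyl member, 2.25 Å, is longer than N5-C2, 2.10 Å.

How far has each bond come? We need a yardstick for that: by bond order is meant the Wiberg bond order in the IAO basis, at B3LYP-D3(BJ)/def2-SVP. The two members are about the same in the N5-C2 distance, the share of its change in bond order that N1-C6 has made and the share of its change in bond order that N5-C2 has made, all at the transition state. Along the path, the transition state is early in both members.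

The step ends in `Cc1cnnn1-c1ccc(Cl)cc1` and `OCc1cnnn1-c1ccc(Cl)cc1`. For these two ends, the reaction energy in electronic energy between the separate, relaxed molecules of the two sides at ωB97M-V/def2-TZVP//B3LYP-D3(BJ)/def2-SVP in the gas phase for the hydroxymethyl member, -73.6 kcal/mol, is lower than that for the methyl member, -70.3 kcal/mol. Then a further pair of barriers goes on the board: the barrier in electronic energy above the separated molecules at B3LYP-D3(BJ)/def2-SVP in the gas phase for the methyl member, 14.3 kcal/mol, is higher than that for the hydroxymethyl member, 10.0 kcal/mol.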